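`COC(OC)[C@H:2]1[CH:1]=[N:7][CH2:6]1>>COC(OC)/[CH:2]=[CH:1]\[N:7]=[CH2:6]`

`CCOC(=O)[C@H:2]1[CH:1]=[N:7][CH2:6]1>>CCOC(=O)/[CH:2]=[CH:1]\[N:7]=[CH2:6]`

Taken from left to right as drawn, the one reaction is a four-electron ring opening of a 1-azetine and so is the other.

The left-hand side of the dimethoxymethyl member and of the ethoxycarbonyl member holds the same four-membered ring of C1, C2, C6 and N7, with a double bond between C1 and N7 and a single bond between C2 and C6. The right-hand side of each reaction holds an open chain running C2, C1, N7, C6, with C6 as a methylene end. The C2-C6 bond breaks. C2-C1 rises to a double bond, N7-C6 rises to a double bond, and C1-N7 drops to a single bond. The one group that is changed is the substituent on C2: a dimethoxymethyl group in the dimethoxymethyl member, an ethoxycarbonyl group in the ethoxycarbonyl member. On both sides of each reaction, this group is bonded directly to C2, an atom whose bonds change.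

Both reaction energies are defined alike: the difference between the reactant and the product, each at its lowest located minimum, with the left-hand side subtracted; a difference of 1.0 kcal/mol or less is too close to call; above that, the lower reaction energy is the more negative or less positive one; the structures of reactants and products were optimised once, in the gas phase, and both media use them; neither the kind of energy nor the level changes: each number is an electronic reaction energy at B3LYP-D3(BJ)/def2-SVP. The reaction energies in the gas phase are -7.9 kcal/mol (the dimethoxymethyl member) and -10.1 kcal/mol (the ethoxycarbonyl member); the ethoxycarbonyl member's reaction energy is the lower of the two, by 2.2 kcal/mol. The dimethoxymethyl member's reaction energy in a conductor-like polarizable continuum model of acetonitrile amounts to -6.8 kcal/mol, the ethoxycarbonyl member's to -8.6 kcal/mol; the two differ by 1.8 kcal/mol, with the ethoxycarbonyl member the lower. The difference, the ethoxycarbonyl member's reaction energy less the dimethoxymethyl member's, is itself a reaction energy: that of a formal exchange, the ethoxycarbonyl member's reaction run forwards and the dimethoxymethyl member's run backwards. The step from the gas phase to the conductor-like model of acetonitrile changes the reaction energy of the dimethoxymethyl member by +1.1 kcal/mol and that of the ethoxycarbonyl member by +1.5 kcal/mol; with its sign, the difference is -2.2 kcal/mol before and -1.8 kcal/mol after the change, 0.4 kcal/mol apart. For this class the count runs over 313 pairs, which draw on 264 reactions: the median shift of a reaction energy is 0.9 kcal/mol in size, the median change of a difference 0.4 kcal/mol; eight in ten differences change by 0.8 kcal/mol or less; of 232 pairs with a lower member in the gas phase, that member is still the lower in the conductor-like model of acetonitrile in 218, the other one in none, and the call is too close in 14; this pair was itself counted. If the pair is a new one of this class, the difference in the gas phase is kept as the estimate in the conductor-like model of acetonitrile, with 0.8 kcal/mol either way covering eight cases out of ten; of the 232 ranked pairs the ranking survives in 218; for a single reaction energy the median shift is 0.9 kcal/mol, two times the difference's 0.4 kcal/mol or more; what is measured is the change of medium, not the error of the continuum model. In this pair the difference changes by 0.4 kcal/mol, within the rule's 0.8 kcal/mol; in the gas phase as in the conductor-like model of acetonitrile, the lower reaction energy belongs to the ethoxycarbonyl member.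

How often such an estimate holds was counted on some computed cases of the class; for further cases it may hold less often.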